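Let us start where the forecaster started, with nothing but the two drawings on the board. The forecaster thought at once of a dipole closing onto a triple bond in one go, and it reasoned that both new bonds would form in that single event though at unequal pace.

Before we go on, the names: partner A is `C=C[C:4]#[N+:7][O-:9]`, which bears C4, N7 and O9, and partner B is `COC(=O)[C:6]#[C:1]C(F)(F)F`, which bears C1 and C6. Reading the drawings, the vinyl group sits on C4, the trifluoromethyl group sits on C1, and the methyl ester sits on C6. C4-C1 forms and O9-C6 forms, so the product holds a ring of five atoms, made of C4, N7, O9, C6 and C1.

Now the reasoning toward the guesses. The forecaster argued that two acceptor groups should leave the alkyne short of electrons, and it thought that the vinyl group would push the filled orbital of the dipole upward. To the forecaster the main flow of electrons would therefore run from the dipole into the alkyne. It reasoned that the carbon end of the dipole should reach bonding distance sooner, since carbon-carbon overlap was thought to be the stronger. The oxygen was expected to trail, so the carbon-oxygen contact should be the longer of the two at the saddle point. On the height of the barrier, the forecaster assumed that bending a stiff, linear alkyne would cost something, but it expected the two acceptor groups and the stability of the ring being made to keep the cost in check. It reasoned that the lost freedom of two molecules becoming one should be added on top. On the position of the saddle point, the forecaster judged that the strong driving force would pull it somewhat toward the reactants, yet it concluded that the look would be central.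

We turn to the optimised saddle point, whose reacting atoms form a ring of five atoms, and we take the carbon-carbon contact to begin with. The geometry has C4-C1 measuring 2.22 Å at the transition state. On that distance, the forecast of 2.15 Å for C4-C1 came out 0.07 Å too short, which counts as a hit. Across the ring we find O9-C6 measuring 2.31 Å. The forecast of 2.45 Å for O9-C6 came out 0.14 Å too long, which counts as a hit.

Next we ask how high the saddle point stands, and for that we need a convention: unless something else is named, an energy here is a free energy (harmonic, 1 atm) at ωB97M-V/def2-TZVP on geometries from B3LYP-D3(BJ)/def2-SVP in the gas phase, and a barrier is counted from the separated molecules. The calculation gives a 24.6 kcal/mol barrier in free energy (harmonic, 1 atm) above the separated molecules at ωB97M-V/def2-TZVP//B3LYP-D3(BJ)/def2-SVP in the gas phase. Set against this number, the blind forecast of 22.0 kcal/mol for the barrier in free energy (harmonic, 1 atm) above the separated molecules at ωB97M-V/def2-TZVP//B3LYP-D3(BJ)/def2-SVP in the gas phase came out 2.6 kcal/mol too low. For the other side of the hill, the computed result is a reaction energy in free energy (harmonic, 1 atm) between the separate, relaxed molecules of the two sides at ωB97M-V/def2-TZVP//B3LYP-D3(BJ)/def2-SVP in the gas phase that comes to -68.4 kcal/mol.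

What remains is how much bonding exists at the top. A word on the bookkeeping: charges are IAO charges and bond orders are Wiberg bond orders in the IAO basis, at B3LYP-D3(BJ)/def2-SVP. In the electronic structure we read C4-C1 with a bond order of 0.27 at the transition state and O9-C6 with a bond order of 0.19. Expressed as progress, C4-C1 has made 22% of its change in bond order, and O9-C6 has made 16% of its change in bond order. Over the pair, the two forming bonds have made 19% of their change in bond order on average. As for charge moving between the two molecules, partner A has given up 0.10 e of charge at the transition state. That brings us to where the saddle point lies along the path: the blind forecast that the transition state would be central does not hold: the transition state is early.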